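The bonds to make and break are where you start, and you read them straight off this reaction: `O=[C:1]=[CH:7]F.FC[CH:2]=[O:6]>>O=[C:1]1[C@H:7](F)[C@H:2](CF)[O:6]1`. Which new bonds do you need? C7-C2 forms, and C1-O6 forms. Does anything break outright? Nothing does: every atom of both partners ends up in one molecule. What changes besides? C7-C1 drops to a single bond, and C2-O6 drops to a single bond.

Now take the partners one at a time. The left-hand one, `O=[C:1]=[CH:7]F`, is fluoroketene: C1 is doubly bonded to its oxygen on one side and to C7 on the other, and C7 carries the fluorine and one hydrogen. The right-hand one, `[O:6]=[CH:2]CF`, is fluoroacetaldehyde: C2 carries one hydrogen and the fluoromethyl group, and it is doubly bonded to O6.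

What do you get when you connect the ends? Walk around the product, `O=[C:1]1[O:6][C@@H:2](CF)[C@H:7]1F`, starting from C1: C1 keeps its oxygen as a carbonyl group and is bonded to C7, C7 to C2, C2 to O6, and O6 back to C1. That loop is a four-membered ring, and the product is a beta-lactone. The oxygen on C1 stays outside the ring. Where do the substituents end up? The fluorine stays on C7 and the fluoromethyl group stays on C2, so these two neighbouring ring carbons each bear one substituent and one hydrogen. Both are stereocentres in the product as drawn. Notice O6 as well: you find one neighbour on it in the aldehyde, C2, and two in the product, C2 and C1.

How high is the barrier on the way there? Each number in a solvent rests on single points at the gas-phase geometries, in electronic energy at B3LYP-D3(BJ)/def2-SVP, and is set against the gas phase; the barrier is counted from the complex of the two partners; up to 0.5 kcal/mol counts as about the same. The calculation finds a barrier of 16.1 kcal/mol in the gas phase for this step. The conductor-like model lowers the barrier by 1.0 kcal/mol in acetonitrile and lowers it by 0.5 kcal/mol in toluene: the second counts as about the same as in the gas phase. C1 has two neighbours in the ketene and three in the product. SMD lowers the barrier by 1.9 kcal/mol in acetonitrile and lowers it by 1.2 kcal/mol in toluene. C2 has three neighbours in the aldehyde and four in the product. Between the conductor-like model and SMD the barrier differs most for acetonitrile: by 0.9 kcal/mol, SMD's being the lower. Charges are IAO charges. The labelled atoms are, as drawn, the ketene carbons C1 and C7 and the aldehyde carbon C2 and oxygen O6: at them C7-C2 and C1-O6 form, C7-C1 drops to a single bond, and C2-O6 drops to a single bond. The labelled atoms bear about as much charge, whatever its sign, at the transition state as at the reactant end of the path. Take 100 steps computed alike whose labelled atoms bear about as much charge, signs aside, at the transition state: acetonitrile in the conductor-like model lowers the barrier in 51 of them, leaves it about the same in 33 and raises it in 16; this step is among the 51 with the lower barrier; in SMD acetonitrile lowers this step's barrier.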